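`c1ccc([C:5]#[N+:6][N-:7][CH:3]=[CH2:9])cc1`

Which bonds among C5, N6, N7, C3 and C9 have to be made and broken in `c1ccc([C:5]#[N+:6][N-:7][CH:3]=[CH2:9])cc1>>c1ccc([C:5]2=[N:6][N:7]=[CH:3][CH2:9]2)cc1`?

As drawn, from left to right, this step is a 1,5-electrocyclisation of an N-vinyl nitrile imine.

C5-C9 is the one bond that has to be made, and no two atoms bonded on the left come apart entirely. On the left stands an open chain: a phenyl group on C5, a triple bond from C5 to N6, a single bond from N6 to N7, and a vinyl group on N7. C3 is the inner carbon of that vinyl group and bears one hydrogen, while C9 is its methylene end. The drawing puts a formal plus charge on N6 and a formal minus charge on N7. On the right stands a five-membered ring with the two nitrogens side by side, closed by the new bond between C5 and C9, and it carries no formal charges. Three drawn bonds change their order: C5-N6 passes from a triple bond to a double bond, C3-C9 drops to a single bond, and N7-C3 rises to a double bond. C9 is now the one ring atom with no double bond. Both sides hold the same atoms, with one molecule on the left and one on the right.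

Energies, geometries and harmonic frequencies alike come from B3LYP-D3(BJ)/def2-SVP, gas phase; each reaction energy is the difference between the reactant and the product, each at its lowest located minimum: what the product side has, less what the reactant side has; throughout this class one molecule becomes another. The correction of this step is +1.6 kcal/mol: its reaction energy is -37.8 kcal/mol in electronic energy and -36.2 kcal/mol with zero-point energy. With the count of molecules unchanged no vibration is won from free motion or lost to it; each vibration holds zero-point energy even at absolute zero, and the correction comes from how stiff the vibrations are on either side. Over all 14,077 computed steps in which one molecule becomes another, whatever their class, none larger than 26 non-hydrogen atoms, around a median of 0.0 kcal/mol, four in five of the corrections lie from -0.9 kcal/mol to +1.8 kcal/mol; without a class to go by, the estimate is the electronic reaction energy itself, give or take 1.8 kcal/mol. +1.5 kcal/mol is the median correction of 133 counted steps of this one class; four in five of them lie from +1.2 kcal/mol to +1.7 kcal/mol; the step told here stands inside that range. The class's rule gives a further step's reaction energy with zero-point energy as its electronic reaction energy plus 1.5 kcal/mol, give or take 0.3 kcal/mol, that range's farthest reach from its median; what the margin covers is the correction's spread, not the error of a reaction energy. This step by the coarser rule: -37.8 kcal/mol unchanged, against -36.2 kcal/mol from the calculation, a gap of 1.6 kcal/mol, inside that rule's margin of 1.8 kcal/mol. With the class's median instead, -37.8 kcal/mol plus 1.5 kcal/mol makes -36.3 kcal/mol, 0.1 kcal/mol away from the computed -36.2 kcal/mol, inside the class's margin of 0.3 kcal/mol; the nearer estimate is the class's. B3LYP-D3(BJ)/def2-SVP puts this step's electronic reaction energy too high: on the same geometries ωB97M-V/def2-TZVP gives -49.7 kcal/mol.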